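At the reactant end of the path, before any bond has started to change, two separate molecules are present, and the reaction as drawn is `[CH:4]#[N+:1][CH2-:6].CC/[CH:7]=[CH:3]/C=O>>CC[C@@H:7]1[CH2:6][N:1]=[CH:4][C@H:3]1C=O`.

As drawn, from left to right, this step is a 1,3-dipolar cycloaddition of a nitrile ylide to an alkene.

What is the ylide? It is `[CH:4]#[N+:1][CH2-:6]`, a chain of three heavy atoms. C4 carries one hydrogen and a triple bond to N1. N1 carries the formal positive charge. C6 is a methylene end and carries the formal negative charge. This partner has hydrogen as its one kind of substituent on carbon.

What is the alkene? It is `CC/[CH:7]=[CH:3]/C=O`, an open chain with its double bond between C7 and C3, drawn trans. C7 bears an ethyl group and one hydrogen. C3 bears an aldehyde group and one hydrogen.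

Which atoms become joined? Two bonds form. The new bond C4-C3 links the ylide carbon in the triple bond with the alkene carbon that holds the aldehyde group. The new bond C6-C7 links the methylene end of the ylide with the alkene carbon that holds the ethyl group. C3-C7 drops to a single bond. No bond is broken outright, and both partners stay whole as they become one molecule.

What sits at the four carbons that take new bonds? C4 and C6 carry hydrogens and the bond to N1, which stands between them. C3 and C7 each carry one carbon substituent, and these two substituents differ: the aldehyde carbon stands next to C3, and the methylene of the ethyl group stands next to C7.

What comes out at the product end? The product `CC[C@@H:7]1[CH2:6][N:1]=[CH:4][C@H:3]1C=O` has a five-membered ring. Going round it, one meets C7, C6, N1, C4 and C3. The formal charges on N1 and C6 are gone, and N1 now has a double bond to C4. The aldehyde group stays on C3 and the ethyl group stays on C7, and both of these carbons are drawn as stereocentres.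

What shape does the transition state take? It has the aldehyde's carbonyl group turned s-trans to the reacting double bond C3-C7.

Counted from the complex of the two partners, the energies are electronic, at B3LYP-D3(BJ)/def2-SVP in the gas phase; how far a bond has come is measured by the share made of its change in Wiberg bond order from end to end of the path. This step's barrier is 7.0 kcal/mol and its reaction energy -59.9 kcal/mol. At the saddle point C4-C3 measures 2.51 Å (bond order 0.18) and C6-C7 measures 2.39 Å (bond order 0.27).

The 166 steps of its class, computed alike, have a median of 23% for how far the two forming bonds have come at the saddle point, and eight of ten lie between 17% and 27%; here it is 23% on the mean: this step lies inside that span. Cut in two at their median reaction energy, -61.9 kcal/mol, these steps part so: the more downhill half has its saddle points at a median of 22%, the other half at 24%: in this class the bonds have come less far at the saddle points of the more downhill steps; this step is of the less downhill half. Three classes, computed alike and ordered by their median reaction energies, each with that median and, behind it, the median of how far the bonds have come at its saddle points: this step's class, 166 steps: -61.9 kcal/mol, 23%; a transfer of two hydrogens from an amine borane to an imine, 36 steps: -19.1 kcal/mol, 38%; a cheletropic loss of sulfur dioxide from a 3-sulfolene to a diene, 408 steps: +1.1 kcal/mol, 54%. Eight of ten or more of the steps of this step's class keep within 6 points of its median; allow for as much on a next step of the class; less far the more downhill that next step is. For steps of this kind the more reliable ωB97M-V/def2-TZVP puts the reaction energy about 8 kcal/mol lower than B3LYP-D3(BJ)/def2-SVP does, which would make it about -68 kcal/mol for this step. At ωB97M-V/def2-TZVP the median reaction energy for this step's class would be about -70 kcal/mol in place of -61.9 kcal/mol. At ωB97M-V/def2-TZVP the median reaction energy for the cheletropic loss of sulfur dioxide from a 3-sulfolene to a diene would be about +14 kcal/mol in place of +1.1 kcal/mol.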